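The reaction is `CC[C:3](=[O:7])/[C:8](COC)=[C:4](/C)[O:9][C:2](C)=O>>CC/[C:3]([O:7][C:2](C)=O)=[C:8](\COC)[C:4](C)=[O:9]`. On the left, the acetyl group sits on O9 through its carbonyl carbon C2, and O9 in turn is attached to C4, which also carries a methyl group. C4 is double-bonded to C8, the carbon bearing the methoxymethyl group. C8 is bonded to C3, and C3 carries an ethyl group and the carbonyl oxygen O7. The step drawn here, read from left to right, is a 1,5-shift of an acyl group between the two oxygens of an enol ester of a 1,3-dicarbonyl compound. O7-C2 forms and O9-C2 breaks. C3-C8 rises to a double bond and C4-O9 rises to a double bond, while O7-C3 drops to a single bond and C8-C4 drops to a single bond. C3 thus ends as a carbon of the new double bond with the acetyl group on its oxygen, and C4 ends as a carbonyl carbon bearing the methyl group.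

The saddle point and the minima on both sides were optimised at B3LYP-D3(BJ)/def2-SVP in gas phase; every other level here is a single point on those structures. How high does the saddle point lie above the reactant, what separates the two sides in energy, and how far do these numbers differ from level to level? Unless something else is named, an energy here is an electronic energy at B3LYP-D3(BJ)/def2-SVP in the gas phase, and a barrier is counted from the reactant at its lowest located minimum. For the step as drawn, the calculation finds a 13.5 kcal/mol barrier in electronic energy above the reactant at its lowest located minimum at B3LYP-D3(BJ)/def2-SVP in the gas phase. The step comes with a reaction energy of 0.4 kcal/mol in electronic energy between the separate, relaxed molecules of the two sides at B3LYP-D3(BJ)/def2-SVP in the gas phase.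

A first single point exchanges the basis set alone and returns a 12.6 kcal/mol barrier in electronic energy above the reactant at its lowest located minimum at B3LYP-D3(BJ)/6-31G(d)//B3LYP-D3(BJ)/def2-SVP in the gas phase. Its counterpart for the two sides is a reaction energy of 0.0 kcal/mol in electronic energy between the separate, relaxed molecules of the two sides at B3LYP-D3(BJ)/6-31G(d)//B3LYP-D3(BJ)/def2-SVP in the gas phase. In electronic energy in the gas phase, the change from B3LYP-D3(BJ)/def2-SVP to B3LYP-D3(BJ)/6-31G(d)//B3LYP-D3(BJ)/def2-SVP moves the barrier, counted from the reactant at its lowest located minimum, by 0.9 kcal/mol, which counts as about the same.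

A second functional then enters, on the basis set of the optimisation, with a 15.4 kcal/mol barrier in electronic energy above the reactant at its lowest located minimum at ωB97X-D/def2-SVP//B3LYP-D3(BJ)/def2-SVP in the gas phase. For the two sides it returns a reaction energy of 0.6 kcal/mol in electronic energy between the separate, relaxed molecules of the two sides at ωB97X-D/def2-SVP//B3LYP-D3(BJ)/def2-SVP in the gas phase. In electronic energy in the gas phase, the change from B3LYP-D3(BJ)/def2-SVP to ωB97X-D/def2-SVP//B3LYP-D3(BJ)/def2-SVP raises the barrier, counted from the reactant at its lowest located minimum, by 1.9 kcal/mol. Exchanging the basis set of that level brings a 14.6 kcal/mol barrier in electronic energy above the reactant at its lowest located minimum at ωB97X-D/def2-TZVP//B3LYP-D3(BJ)/def2-SVP in the gas phase. The two sides now stand at a reaction energy of 0.3 kcal/mol in electronic energy between the separate, relaxed molecules of the two sides at ωB97X-D/def2-TZVP//B3LYP-D3(BJ)/def2-SVP in the gas phase. In electronic energy in the gas phase, the change from B3LYP-D3(BJ)/def2-SVP to ωB97X-D/def2-TZVP//B3LYP-D3(BJ)/def2-SVP raises the barrier, counted from the reactant at its lowest located minimum, by 1.1 kcal/mol.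

The remaining level pairs a third functional with that basis set and returns a 16.6 kcal/mol barrier in electronic energy above the reactant at its lowest located minimum at M06-2X/def2-TZVP//B3LYP-D3(BJ)/def2-SVP in the gas phase. The two sides there come to a reaction energy of 0.5 kcal/mol in electronic energy between the separate, relaxed molecules of the two sides at M06-2X/def2-TZVP//B3LYP-D3(BJ)/def2-SVP in the gas phase. In electronic energy in the gas phase, the change from B3LYP-D3(BJ)/def2-SVP to M06-2X/def2-TZVP//B3LYP-D3(BJ)/def2-SVP raises the barrier, counted from the reactant at its lowest located minimum, by 3.1 kcal/mol.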